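`[CH2:4]1[CH2:1][C@H:3]([C@H:6](C(Nc2ccc(Cl)cc2)=O)CC)[CH2:5][CH2:7][C@H:2]1[O:8]c1ccnc2ccccc21`

Every bond stays where it is on both sides of this step, and the configurations at C6, C3 and C2 stay fixed as well. Start and end share one drawing, and here it is: `[CH2:4]1[CH2:1][C@H:3]([C@H:6](C(Nc2ccc(Cl)cc2)=O)CC)[CH2:5][CH2:7][C@H:2]1[O:8]c1ccnc2ccccc21`

The step is a cyclohexane ring leaving its chair. That ring is your moving part, C3-C1-C4-C2-C7-C5, six carbons in a closed loop. The neural network potential OrbMol v2 provided both energies and geometries. Follow the loop with your finger: leave C3, pass C1 and C4, and you reach C2 at the opposite corner. Only those two corners carry substituents, and the other four are plain methylene groups.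

C3 holds C6, a carbon bearing an ethyl group and an amide carbonyl. The amide nitrogen leads on to a benzene ring with chlorine at the opposite end of that ring. C2 holds O8, an ether oxygen joined to a quinoline ring system at the carbon opposite the ring nitrogen. Both arms ride along as the ring folds, and C6 and O8 are the atoms to watch.

The drawing gives you the connections and leaves the fold open. Which chair do you start from? The chair is the one in which C6 on C3 is equatorial and O8 on C2 is equatorial. Which forms does the step join? A chair lies at the start and a twist-boat at the end. How does the fold read at each point? The total pucker of the ring is 0.58 Å in the chair, 0.59 Å at the top of the barrier and 0.78 Å in the twist-boat.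

The potential was built to copy ωB97M-V with def2-TZVPD. Now turn to the energies. What does the climb cost? Counting starts at the starting form, in gas-phase electronic energy, save where noted. The ring crosses a barrier of 10.3 kcal/mol in electronic energy. A single initial conformer stands behind the barrier. Beside it stands a free energy barrier of 10.5 kcal/mol at 298 K (low modes after Grimme).

And where does the step end? The end lies 4.5 kcal/mol above the start in electronic energy. The free energy of the step at 298 K comes to 4.9 kcal/mol. The twist-boat pays 5.8 kcal/mol in electronic energy for the reverse step. This is the first leg of a ring inversion; the way on to the other chair was not computed.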